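A: Read the left side of `CS[C:8](=[S:6])[O:9][c:1]1ccccc1C(=O)N(C)C>>CS[C:8]([S:6][c:1]1ccccc1C(=O)N(C)C)=[O:9]`. Ring carbon C1 carries O9, and O9 is joined to C8. C8 holds S6 through a double bond and carries a methylthio group as well. The ring carbon next to C1 bears a dimethylamide group.

B: And the right side?

A: C1 now carries S6, and C8 holds O9 through a double bond, with the methylthio group still in place. So C1-S6 forms and C1-O9 breaks. O9-C8 rises to a double bond, and C8-S6 drops to a single bond.

A: As drawn, from left to right, this step is a 1,3 shift of an aryl group from oxygen to sulfur in O-aryl thiono compounds.

B: O9 and S6 both sit on C8, so the aryl group moves between two neighbours of one carbon. How high is the saddle point of that move? How far does the number shift with the kind of energy? And where does the count begin?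

A: Here the level is ωB97M-V/def2-TZVP//B3LYP-D3(BJ)/def2-SVP in the gas phase, energies are told in electronic energy and a barrier is measured from the reactant at its lowest located minimum, save where something else is named. For the step as drawn, the calculation gives a 44.4 kcal/mol barrier at ωB97M-V/def2-TZVP//B3LYP-D3(BJ)/def2-SVP in the gas phase, in electronic energy, above the reactant at its lowest located minimum.

B: Now add zero-point energy.

A: That brings a 42.5 kcal/mol barrier at ωB97M-V/def2-TZVP//B3LYP-D3(BJ)/def2-SVP in the gas phase, in electronic energy with zero-point energy, above the reactant at its lowest located minimum. Enthalpy comes next, with a 42.5 kcal/mol barrier at ωB97M-V/def2-TZVP//B3LYP-D3(BJ)/def2-SVP in the gas phase, in enthalpy, above the reactant at its lowest located minimum.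

B: And free energy?

A: The harmonic treatment shows a 42.6 kcal/mol barrier at ωB97M-V/def2-TZVP//B3LYP-D3(BJ)/def2-SVP in the gas phase, in free energy (harmonic, 1 atm), above the reactant at its lowest located minimum. With the low modes after Grimme, the step has a 42.5 kcal/mol barrier at ωB97M-V/def2-TZVP//B3LYP-D3(BJ)/def2-SVP in the gas phase, in free energy (low modes after Grimme, 1 atm), above the reactant at its lowest located minimum.

B: How do those two look at the level of the geometry?

A: The barrier, counted from the reactant at its lowest located minimum, falls by 1.8 kcal/mol when free energy (harmonic, 1 atm) takes the place of electronic energy at B3LYP-D3(BJ)/def2-SVP in the gas phase. Likewise, the barrier, counted from the reactant at its lowest located minimum, falls by 1.9 kcal/mol when free energy (low modes after Grimme, 1 atm) takes the place of electronic energy at B3LYP-D3(BJ)/def2-SVP in the gas phase.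

B: What does the standard state stand for?

A: The standard state is the agreed concentration of a dissolved species at which its free energy is quoted. With concentration as the reference, the harmonic treatment shows a 42.6 kcal/mol barrier at ωB97M-V/def2-TZVP//B3LYP-D3(BJ)/def2-SVP in the gas phase, in free energy (harmonic, 1 M), above the reactant at its lowest located minimum. The low-mode treatment has a 42.5 kcal/mol barrier at ωB97M-V/def2-TZVP//B3LYP-D3(BJ)/def2-SVP in the gas phase, in free energy (low modes after Grimme, 1 M), above the reactant at its lowest located minimum.

B: Each of these counts from the reactant at its lowest located minimum. Is there another starting point?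

A: The minimum at the reactant end of the path is one, and from there the calculation has a 44.3 kcal/mol barrier at ωB97M-V/def2-TZVP//B3LYP-D3(BJ)/def2-SVP in the gas phase, in electronic energy, above the minimum at the reactant end of the path.

B: Where does the step lead?

A: The step shows a reaction energy of -9.0 kcal/mol at B3LYP-D3(BJ)/def2-SVP in the gas phase, in electronic energy, between the minima at the two ends of the path. It also shows a reaction energy of -10.1 kcal/mol at ωB97M-V/def2-TZVP//B3LYP-D3(BJ)/def2-SVP in the gas phase, in electronic energy, between the minima at the two ends of the path.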